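A: Take the step as drawn: `FC(F)(F)O[c:1]1[cH:4]cc[c:5]([O:3][CH2:8][CH:6]=[CH2:9])[cH:11]1>>FC(F)(F)O[C:1]1=[CH:4]C=C[C:5](=[O:3])[C@H:11]1[CH2:9][CH:6]=[CH2:8]`. On the benzene ring, C5 carries the oxygen O3, and O3 carries the allyl chain: C8 on the oxygen, then C6, then the terminal carbon C9. C1 carries the trifluoromethoxy group. C11, a ring carbon with one hydrogen, stands between C1 and C5, and C4 is the ring neighbour of C1 on its other side.

B: Which ring carbon ends up holding the chain?

A: C11. In the product it bears its hydrogen and the chain, now bound through C9, and its neighbour C5 bears a carbonyl oxygen. C11-C9 is the new bond, and O3-C8 breaks.

B: The chain has changed ends, then?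

A: Yes. It sat on oxygen through C8 and sits on carbon through C9. C8-C6 rises to a double bond and C6-C9 drops to a single bond, which leaves C8 as the terminal methylene end.

B: And the ring?

A: The benzene ring is gone in the product. C5-O3 rises to a double bond, the ketone. C11-C5 drops to a single bond, and so does C1-C11. C4-C1 rises to a double bond, and the trifluoromethoxy group stays on C1. The product is a six-membered ring ketone with two ring double bonds, and C11 is the ring's one tetrahedral carbon.

B: What shape does the calculation find at the saddle point?

A: Six of the eight labelled atoms form a ring there, in a chair: O3, C5, C11, C9, C6 and C8. C1-C11 and C4-C1 lie outside it.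

B: How high is that saddle point?

A: No structure was relaxed in a solvent: each number there rests on single points at the gas-phase geometries and is set against the gas phase; energies are electronic, at B3LYP-D3(BJ)/def2-SVP, the barrier counted from the minimum at the reactant end of the path; 0.5 kcal/mol or less counts as about the same. The calculation gives this step a barrier of 33.2 kcal/mol in the gas phase.

B: With the conductor-like model, acetonitrile lowers the barrier by 1.7 kcal/mol; toluene lowers it by 0.9 kcal/mol.

A: With SMD, acetonitrile lowers the barrier by 1.3 kcal/mol; toluene lowers it by 0.6 kcal/mol.

B: Which of the two continuum models is used, the conductor-like one or SMD, moves the barrier by no more than 0.5 kcal/mol for either solvent.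

A: By charge is meant the IAO charge. The labelled atoms are the ring carbons C1, C4, C5 and C11, the oxygen O3 and the chain carbons C8, C6 and C9; at them C11-C9 forms, O3-C8 breaks, C5-O3, C8-C6 and C4-C1 rise to double bonds, and C11-C5, C6-C9 and C1-C11 drop to single bonds. Signs aside, the labelled atoms bear 0.14 e more charge at the transition state than at the reactant end of the path. Take 100 steps computed alike whose labelled atoms bear over 0.10 e more charge, signs aside, at the transition state: acetonitrile in the conductor-like model lowers the barrier in 64 of them, leaves it about the same in 20 and raises it in 16; this step is among the 64 with the lower barrier; in SMD acetonitrile lowers this step's barrier.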